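`C[C@@H:8]1[CH2:6][C:4](=O)[O:2]1>>C[CH:8]=[CH2:6].O=[C:4]=[O:2]`

`O=[C:4]1[CH2:6][C@H:8](c2ccc(Br)cc2)[O:2]1>>O=[C:4]=[O:2].Brc1ccc([CH:8]=[CH2:6])cc1`

The two reactions drawn here belong to one class: read from left to right, each is a loss of carbon dioxide from a beta-lactone ([2+2] cycloreversion to an alkene).

The single change between the two structures is the group on C8: a methyl group in the methyl member, a 4-bromophenyl group in the 4-bromophenyl member. That aryl group is a benzene ring joined to C8 through one ring carbon, with bromine para to that joint. Each starting molecule has a four-membered ring made of O2, C4, C6 and C8. C4 is the carbonyl carbon of this cyclic ester and carries an oxygen outside the ring. C6 is a methylene carbon. C8 carries one hydrogen and the varied group, and it is bonded to both C6 and O2. In both reactions two bonds break, C6-C4 and C8-O2, and the ring opens into two separate molecules. No bond forms between atoms that were unbonded in the ring. C6-C8 rises to a double bond, and O2-C4 rises to a double bond. The varied group sits directly on a reacting atom: C8 loses its bond to O2 and becomes one end of the new alkene. C4 leaves with both its oxygens as carbon dioxide in each reaction. The other product is propene from the methyl member and the alkene bearing the aryl group on C8 from the 4-bromophenyl member.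

Both members' barriers are counted from the reactant at its lowest located minimum; the geometries come from B3LYP-D3(BJ)/def2-SVP for both kinds of energy, the harmonic frequencies from the same level; two barriers that lie 1.0 kcal/mol or less apart count as too close to call; the barriers are given at B3LYP-D3(BJ)/def2-SVP, in the gas phase, all of them; 298.15 K and 1 atm, ideal gas, are the conditions of the free energies.

The barriers in electronic energy are 37.1 kcal/mol for the methyl member and 32.0 kcal/mol for the 4-bromophenyl member; between the two lies a gap of 5.1 kcal/mol, the 4-bromophenyl member being the lower.

For the methyl member the barrier in free energy is 33.7 kcal/mol, for the 4-bromophenyl member it is 29.1 kcal/mol; the 4-bromophenyl member's is the lower by 4.6 kcal/mol.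

With the change of the kind of energy the methyl member's barrier moves by -3.4 kcal/mol and the 4-bromophenyl member's by -2.9 kcal/mol: the gap (the 4-bromophenyl member's barrier less the methyl member's) goes from -5.1 kcal/mol to -4.6 kcal/mol and so moves by 0.5 kcal/mol.

For the 196 pairs counted in this class, which 106 reactions make up, a single barrier moves by a median of 3.1 kcal/mol, the gap of a pair by a median of 0.3 kcal/mol, signs left aside; eight of ten gaps stay within 0.7 kcal/mol; the order that is called in electronic energy, in 151 pairs, stands in free energy in 142, is turned round in none and is too close to call in 9; the count takes in this pair too.

Where a further pair of the class comes in, what the gap is in electronic energy serves as the estimate in free energy, and eight of ten stay within 0.7 kcal/mol of that; against a gap's 0.3 kcal/mol, a barrier's own median move is 3.1 kcal/mol: twice as much or more; what is counted is what the change of the kind of energy does to a pair's gap, not the error of the harmonic treatment.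

This pair's own move of the gap, 0.5 kcal/mol, lies within the 0.7 kcal/mol that covers eight cases of ten; the pair's order holds: the 4-bromophenyl member has the lower barrier in electronic energy and in free energy.

How often such an estimate holds was counted on some computed cases of the class; for further cases it may hold less often.

On the same geometries the more reliable ωB97M-V/def2-TZVP gives electronic barriers of 41.3 kcal/mol for the methyl member and 39.2 kcal/mol for the 4-bromophenyl member.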